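`C=CC[N+:5](=[CH2:4])[O-:9].CO/[CH:2]=[CH:3]/C`

The ring of reacting atoms at the saddle point has five members, C4, N5, O9, C2 and C3, and I pick them out of the labelled reaction: `C=CC[N+:5](=[CH2:4])[O-:9].CO/[CH:2]=[CH:3]/C>>C=CC[N:5]1[CH2:4][C@@H:3](C)[C@H:2](OC)[O:9]1`. The step drawn here, read from left to right, is a 1,3-dipolar cycloaddition of a nitrone to an alkene.

Take the left side as a chemist would who has the two bottles on the shelf. The nitrone is `C=CC[N+:5](=[CH2:4])[O-:9]`. Its reacting part is a chain of three atoms: C4 is a methylene end, carrying two hydrogens and doubly bonded to N5; N5 carries the formal positive charge; O9 is singly bonded to N5 and carries the formal negative charge. The third substituent on N5 is an allyl group, joined through its methylene carbon. The double bond of that allyl group stays as it is from the left of the equation to the right, and none of its atoms carries a label. The alkene partner is `CO/[CH:2]=[CH:3]/C`. Its double bond runs between C2 and C3. C2 carries a methoxy group and one hydrogen, C3 a methyl group and one hydrogen, and the methoxy and methyl groups are drawn trans across the double bond.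

Now the bookkeeping. Two bonds form: C4-C3 joins the methylene end of the nitrone to the methyl-bearing carbon, and O9-C2 joins the nitrone oxygen to the methoxy-bearing carbon. C4-N5 drops to a single bond, and C3-C2 drops to a single bond. The formal charges on N5 and O9 are gone on the right side. No bond is drawn as broken: the atoms joined on the left stay joined on the right.

The product is `C=CC[N:5]1[CH2:4][C@@H:3](C)[C@H:2](OC)[O:9]1`, an isoxazolidine. Walk round its five-membered ring from N5: then C4, now a ring methylene, then C3 with its methyl group, then C2 with its methoxy group, then O9, which closes back to N5. So the methoxy group ends up on the carbon next to the ring oxygen, and the methyl group on the carbon between C2 and C4. The allyl group stays on N5. C2 and C3 are stereocentres in the product as drawn. The transition state of this step is the endo one. Endo and exo go by the alkene's methyl group here, and not by its ether group. How far have C4-C3 and O9-C2 come at the saddle point, and how high does that point lie?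

A bond's progress is the share made of its change in Wiberg bond order from end to end of the path; the energies, electronic, in the gas phase, at B3LYP-D3(BJ)/def2-SVP, count from the complex of the two partners. 13.8 kcal/mol is the barrier, -28.5 kcal/mol the reaction energy. The saddle point in numbers: C4-C3 2.13 Å (bond order 0.40) and O9-C2 2.26 Å (bond order 0.26). There the two forming bonds have come 33% of their way on the mean; in its class, 415 steps computed alike, the median is 39% and eight of ten lie between 30% and 42%: this step lies inside that span. Halved at the median of their reaction energies, -20.9 kcal/mol, these steps show a median of 37% at the saddle points of the more downhill half and of 41% in the other half: in this class the bonds have come less far at the saddle points of the more downhill steps; this step is of the more downhill half. The 87 classes computed alike, cut in three by their median reaction energies: in the most downhill third (-107.9 kcal/mol to -31.5 kcal/mol) the classes' saddle points lie at a median of 27%, in the middle third at 39%, in the third at the uphill end (-9.5 kcal/mol to +39.7 kcal/mol) at 51%; this step's class, at -20.9 kcal/mol, is of the middle third; for related steps textbooks know this direction, the more downhill the earlier the saddle point, as the Hammond postulate. A next step of this step's class has 9 points to allow for around the class's median: eight of ten or more of its steps keep within that; less far the more downhill that next step is.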